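`CC(C)c1cc[c:6]([N+:1]#[C-:2])cc1`

C6 is a ring carbon, and the group on it is an isocyano group: C6 is bonded to N1, and N1 is triple-bonded to the terminal carbon C2. As drawn, N1 carries a formal plus charge and C2 a formal minus charge. The two ring neighbours of C6 are plain ring carbons, each bearing one hydrogen, so the reacting atoms have only the ring beside them. The ring itself is a benzene ring of six carbons. Its one other substituent is an isopropyl group on the carbon opposite C6, and none of its bonds changes in the drawing.

The whole change is `CC(C)c1cc[c:6]([N+:1]#[C-:2])cc1>>CC(C)c1cc[c:6]([C:2]#[N:1])cc1`.

Compare the two sides atom by atom. Nothing comes in and nothing leaves, so this is an isomerisation: an isocyanide turns into a nitrile with the same atoms, and one connection is exchanged. On the left the ring is held through N1; on the right it is held through C2. C6-N1 breaks and C6-C2 forms in the same step. The nitrogen-carbon triple bond stands on both sides as drawn, but the two atoms exchange their places in the chain: C2 goes from the terminal position to the position on the ring, and N1 becomes the terminal atom. The formal charges of the left side are absent on the right. The isopropyl group and the ring carbons other than C6 come through the change with the same connections. What a chemist wants to know about this one exchange is how high its barrier stands.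

Each number in a solvent rests on single points at the gas-phase geometries, in electronic energy at B3LYP-D3(BJ)/def2-SVP, and is set against the gas phase; the barrier is counted from the minimum at the reactant end of the path; up to 0.5 kcal/mol counts as about the same.

The calculation gives this step a barrier of 42.0 kcal/mol in the gas phase.

The conductor-like model raises the barrier by 0.1 kcal/mol in acetonitrile and raises it by 0.1 kcal/mol in toluene: both count as about the same as in the gas phase.

SMD lowers the barrier by 0.7 kcal/mol in acetonitrile and lowers it by 0.4 kcal/mol in toluene: the second counts as about the same as in the gas phase.

Between the conductor-like model and SMD the barrier differs most for acetonitrile: by 0.8 kcal/mol, SMD's being the lower.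

The charges are IAO charges.

The labelled atoms are the ring carbon C6, the nitrogen N1 and the carbon C2 of the isocyano group, and at them C6-C2 forms and C6-N1 breaks.

Signs aside, the labelled atoms bear about as much charge at the transition state as at the reactant end of the path.

Take 100 steps computed alike whose labelled atoms bear about as much charge, signs aside, at the transition state: acetonitrile in the conductor-like model lowers the barrier in 51 of them, leaves it about the same in 33 and raises it in 16; this step is among the 33 with about the same barrier; in SMD acetonitrile lowers this step's barrier.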